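The forecaster had before it only the drawn reaction `C[C@@H:2](O)[N@@H+:1](C)[O-:5]>>C[CH:2](O)[O:5][NH:1]C`, the two bonds that change, the method and the questions to be answered; it had no energy, no distance and no bond order. In the reactant `C[C@@H:2](O)[N@@H+:1](C)[O-:5]` the carbon C2 is bonded to N1, which carries a formal positive charge, a hydrogen and a methyl group, and N1 is bonded to the formally negative O5. C2 also bears a methyl group and a hydroxyl group. In the product `C[CH:2](O)[O:5][NH:1]C` the same carbon is bonded to O5, and no formal charges are drawn. Between the two pictures C2-N1 breaks and C2-O5 forms, and the three reacting atoms make up a ring of three atoms at the saddle point.

From these structures the forecaster reasoned that positive charge would build on C2 when its bond to nitrogen is stretched. It reasoned that the lone pairs of the hydroxyl oxygen would stabilise this charge, so that the shift should cost less than that of a plain alkyl group. The forecaster argued that the charge separation drawn in the reactant would be costly in the gas phase and that the neutral product would remove it. It expected a gain from the exchange of a carbon-nitrogen bond for a carbon-oxygen bond as well. The step was expected to release energy strongly, and the forecaster inferred that the transition state would be early. The forecaster held that both partial bonds in the small ring should be stretched to about the same degree, with the forming bond expected to be the longer of the two.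

The geometry is the natural place to begin. The calculation places C2-O5 at 2.08 Å and C2-N1 at 1.99 Å at the transition state. To say how far each bond has changed a convention is needed: bond orders are Wiberg bond orders in the IAO basis and charges are IAO charges, at B3LYP-D3(BJ)/def2-SVP on the data set's geometries. On this footing the saddle point shows a bond order of 0.30 for C2-O5 at the transition state and a bond order of 0.34 for C2-N1. Expressed as shares of the change between reactant and product, C2-O5 has made 27% of its change in bond order, and C2-N1 has made 61% of its change in bond order. At the transition state, C2-N1 is further along than C2-O5. For the pair, the two forming and breaking bonds have made 44% of their change in bond order on average at the transition state, and the calculation gives a synchronicity of 0.61 at the transition state. The charges found there are 0.30 e on C2 at the transition state, -0.15 e on N1 and -0.65 e on O5.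

For the energies the convention is this: the level is B3LYP-D3/TZVP in the gas phase and the energies are given in electronic energy, unless something else is named; a barrier is counted from the reactant as the data set optimised it on its own. The energies are the RGD1 data set's own, at B3LYP-D3/TZVP; the set assigned the saddle point to this reaction with a trained classifier and reports no path followed from it at a DFT level; bond orders and charges are ours, at B3LYP-D3(BJ)/def2-SVP on the data set's geometries. The calculation gives a barrier of 57.1 kcal/mol in electronic energy at B3LYP-D3/TZVP in the gas phase (above the reactant as the data set optimised it on its own). Between the two sides it gives a reaction energy of -11.2 kcal/mol in electronic energy at B3LYP-D3/TZVP in the gas phase (between the molecules of the two sides, each as the data set optimised it on its own). For the back reaction it gives a 68.3 kcal/mol reverse barrier in electronic energy at B3LYP-D3/TZVP in the gas phase (above the product as the data set optimised it on its own).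

The verdicts can be taken item by item. For the forming bond, the blind forecast of 2.15 Å for C2-O5 at the transition state came out 0.07 Å too long, which counts as a hit. For the breaking bond, the forecast of 2.02 Å for C2-N1 came out 0.03 Å too long, which counts as a hit. On the position of the saddle point, the blind forecast that the transition state would be early does not hold: this is a central transition state. On the height of the barrier, the blind forecast of 22.0 kcal/mol for the barrier in electronic energy at B3LYP-D3/TZVP in the gas phase (above the reactant as the data set optimised it on its own) came out 35.1 kcal/mol too low.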